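`C/[N:9]=[CH:8]/[O:7][CH:5]=O>>C[N:9]([CH:8]=[O:7])[CH:5]=O`

`CC(C)[C:5](=O)[O:7]/[CH:8]=[N:9]/C>>CC(C)[C:5](=O)[N:9](C)[CH:8]=[O:7]`

Taken from left to right as drawn, the one reaction is a Mumm rearrangement and so is the other.

Same in both reactions: the chain C5-O7-C8-N9 on the left-hand side, with a methyl group on N9, a hydrogen on C8 and a carbonyl oxygen on C5, and one molecule on each side of the arrow. On the right-hand side N9 is bonded to both C5 and C8, and each of those two carbons carries a carbonyl oxygen, so O7 now belongs to C8 alone. Bonds, for the hydrogen member and the isopropyl member alike: N9-C5 forms and O7-C5 breaks. C8-O7 rises to a double bond, and C8-N9 drops to a single bond. The one group that changes is the substituent on C5: a hydrogen in the hydrogen member, an isopropyl group in the isopropyl member. On the left-hand side it sits on C5, next to O7; on the right-hand side it sits on C5, next to N9. Either way it stands on an atom whose bonds change.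

The four reaction energies are computed at B3LYP-D3(BJ)/def2-SVP for the gas phase; a difference of 1.0 kcal/mol or less is too close to call; above that, the lower reaction energy is the more negative or less positive one; the structures of reactants and products were optimised once, at B3LYP-D3(BJ)/def2-SVP, and their harmonic frequencies come from that level too; both reaction energies are defined alike: the difference between the reactant and the product, each at its lowest located minimum, with the left-hand side subtracted; each free energy is that of ideal gases at 1 atm and 298.15 K.

Taken in electronic energy, the reaction energy is -23.0 kcal/mol in the hydrogen member's case and -21.2 kcal/mol in the isopropyl member's; the difference comes to 1.8 kcal/mol, and the lower value belongs to the hydrogen member.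

In free energy the reaction energy of the hydrogen member is -22.0 kcal/mol and that of the isopropyl member -19.1 kcal/mol; the hydrogen member's reaction energy is the lower of the two, by 2.9 kcal/mol.

The difference, the isopropyl member's reaction energy less the hydrogen member's, is what a formal exchange would cost or give: the isopropyl member's reaction forwards together with the hydrogen member's backwards.

The hydrogen member's reaction energy shifts by +1.0 kcal/mol between electronic energy and free energy; the isopropyl member's shifts by +2.1 kcal/mol; the difference was +1.8 kcal/mol and becomes +2.9 kcal/mol: a change of 1.1 kcal/mol.

From 109 reactions of this class 136 pairs were formed and counted: the median sizes are 1.6 kcal/mol for the shift of a reaction energy and 0.6 kcal/mol for the change of a difference; in eight pairs out of ten the change stays at 1.0 kcal/mol or less; of 96 pairs with a lower member in electronic energy, that member is still the lower in free energy in 91, the other one in none, and the call is too close in 5; that count includes this pair.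

Given a further pair from this class, carry the difference in electronic energy over unchanged; eight times out of ten the difference in free energy lies within 1.0 kcal/mol of that; in 91 of the 96 ranked pairs the lower member stays the same; one reaction energy alone shifts by 1.6 kcal/mol in the median, at least double the 0.6 kcal/mol of a difference; whether the harmonic treatment is right in itself, these counts do not say.

The rule, applied to this pair, misses by 1.1 kcal/mol, outside the 1.0 kcal/mol allowed; the ranking is the same both times: the hydrogen member lies lower in electronic energy and in free energy.

How often such an estimate holds was counted on some computed cases of the class; for further cases it may hold less often.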